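Here is the reaction, and your eye goes straight to what sits on the reacting atoms: `CC(=O)[C:9]#[N+:2][O-:8].CC(C)[C:5]#[CH:6]>>CC(=O)[c:9]1[n:2][o:8][cH:6][c:5]1C(C)C`. The step drawn here, read from left to right, is a 1,3-dipolar cycloaddition of a nitrile oxide to an alkyne.

What are the two molecules? The one on the left offers a chain of three reacting atoms: C9, N2 and O8. C9 carries an acetyl group, a carbonyl carbon bearing a methyl group, and that carbonyl carbon is the one neighbour C9 has beside N2. N2 carries the formal plus charge and O8 the formal minus charge. C9 is joined to N2 by a triple bond, N2 to O8 by a single bond, and O8 ends the chain with nothing further on it.

The one on the right offers two reacting atoms, C5 and C6, joined by a triple bond. C5 carries an isopropyl group, a carbon with two methyl groups and one hydrogen. C6 carries a single hydrogen.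

Which end meets which end? You read that off the labels. C9-C5 forms: the carbon with the acetyl group joins the carbon with the isopropyl group. O8-C6 forms: the oxygen joins the carbon with the hydrogen.

And the old bonds? Draw the product with alternating bonds, and C9-N2 drops from a triple to a double bond, as does C5-C6. N2-O8 is drawn single on both sides.

What is new in the product? A closed ring runs through C9, N2, O8, C6 and C5. On it C9 bears the acetyl group, C5 the isopropyl group and C6 its hydrogen, while N2 and O8 bear no formal charge.

B3LYP-D3(BJ)/def2-SVP for energies, geometries and harmonic frequencies alike, ideal gases at 298.15 K and 1 atm each; in this class two molecules meet at the saddle point, and barriers count from the separated molecules. From electronic to Gibbs free energy a barrier adds three changes: zero-point energy, thermal enthalpy, and entropy times minus the temperature. The barrier goes from 8.0 kcal/mol in electronic energy to 21.4 kcal/mol in free energy: by +13.4 kcal/mol. The entropy term alone comes to +13.1 kcal/mol: at the saddle point two molecules move as one unit, and free motion has turned into vibration. 118 reactions of the class are counted: their median correction is +13.4 kcal/mol, and four of five run from +11.8 kcal/mol to +15.2 kcal/mol; here it lies inside that range. Among these reactions a correction of +13.4 kcal/mol brought the electronic barrier to the one in free energy, within a margin of 1.8 kcal/mol, in at least four cases in five. For this reaction the sum is 21.4 kcal/mol, the computed barrier 21.4 kcal/mol: a gap of 0.0 kcal/mol, inside the margin.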